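`CC(=O)O[C:9]1=[C:3](C(F)(F)F)[C@@H:7]2CC[C@H:1]1[C:5]2=[O:6]>>CC(=O)O[C:9]1=[CH:1]CC[CH:7]=[C:3]1C(F)(F)F.[C-:5]#[O+:6]`

`CCC[C:9]1=[C:3](C(F)(F)F)[C@H:7]2CC[C@@H:1]1[C:5]2=[O:6]>>CCC[C:9]1=[CH:1]CC[CH:7]=[C:3]1C(F)(F)F.[C-:5]#[O+:6]`

As drawn, from left to right, either reaction is a cheletropic loss of carbon monoxide from a cyclic ketone to a diene.

Same core in the acetoxy member and the propyl member: each reactant is a bridged bicyclic ketone, a six-membered carbocycle spanned by a one-carbon carbonyl bridge, with two methylene groups in one arm and a carbon-carbon double bond in the other. Labels, identical for both: the carbonyl carbon C5 carries O6 and is bonded to the bridgehead carbons C1 and C7. C3 and C9 are the alkene carbons; C3 is bonded to C7 and bears a trifluoromethyl group, and C9 is bonded to C1.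

Two bonds break, C7-C5 and C1-C5, and no bond forms between atoms that were unbonded. C7-C3 rises to a double bond, C9-C1 rises to a double bond, and C3-C9 drops to a single bond. C5-O6, the double bond of the ketone, is the triple bond of carbon monoxide in the product.

The one change is the group on C9: an acetoxy group, bonded through its oxygen, in the acetoxy member; a propyl group, bonded through its end carbon, in the propyl member. C9 belongs to neither breaking bond; it sits next to C1, an atom whose bond to C5 breaks.

Each reaction gives carbon monoxide and a cyclohexadiene. C3 and C9 are the two inner carbons of that diene, and each keeps its group.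

Electronic energy and the gas phase apply to every barrier here; either member's barrier starts from the reactant at its lowest located minimum; both levels use one set of geometries, optimised at B3LYP-D3(BJ)/def2-SVP; a gap is called only where it is larger than 1.0 kcal/mol.

The acetoxy member comes to a barrier of 35.1 kcal/mol at B3LYP/def2-SVP, the propyl member to one of 35.5 kcal/mol; at 0.4 kcal/mol apart the two are too close to call.

At B3LYP-D3(BJ)/def2-SVP one finds a barrier of 34.5 kcal/mol for the acetoxy member and of 35.7 kcal/mol for the propyl member; the acetoxy member's is the lower by 1.2 kcal/mol.

With the change of level the acetoxy member's barrier moves by -0.6 kcal/mol and the propyl member's by +0.2 kcal/mol; with its sign, as the propyl member's barrier less the acetoxy member's, the gap reads +0.4 kcal/mol and then +1.2 kcal/mol: a move of 0.8 kcal/mol.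

Among 320 counted pairs that 264 reactions of the class form, a barrier's move has a median size of 1.0 kcal/mol, a gap's move one of 0.3 kcal/mol, and eight of ten gaps move by no more than 0.6 kcal/mol; of the 129 pairs whose gap is called at B3LYP/def2-SVP, the order at B3LYP-D3(BJ)/def2-SVP is the same in 110, the reverse in none and too close to call in 19; this pair is one of those counted.

Where a further pair of the class comes in, what the gap is at B3LYP/def2-SVP serves as the estimate at B3LYP-D3(BJ)/def2-SVP, and eight of ten stay within 0.6 kcal/mol of that; the barriers themselves move at least twice as far: 1.0 kcal/mol in the median against 0.3 kcal/mol; none of these numbers says how accurate either level is.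

For this pair the gap's move is 0.8 kcal/mol: beyond the 0.6 kcal/mol that covers eight cases of ten; at B3LYP/def2-SVP the two are too close to call; at B3LYP-D3(BJ)/def2-SVP the acetoxy member has the lower barrier.

How often such an estimate holds was counted on some computed cases of the class; for further cases it may hold less often.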